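Two drawings open the case: `C[C:1](O)=[O:3].C=[CH:2]C>>C=[C:2](C)[C:1](C)(O)[OH:3]`, the first reaction, and `O[O:7][CH2:11]O.C[C:8](C)=[CH2:4]>>C[C:8](C)([O:7]O)[CH2:4][CH2:11]O`, the second reaction. Each shows a carbon-carbon bond that is absent on the left and present on the right, and each carries labels on the atoms whose bonds change. The discussion takes them one at a time and begins from what the structures alone allow one to read.

The first reaction starts from acetic acid, `C[C:1](O)=[O:3]`, and propene, `C=[CH:2]C`. Acetic acid carries a methyl group and a carboxylic acid group; C1 is the carbonyl carbon of that group and O3 its carbonyl oxygen. Propene carries a methyl group and a double bond to a methylene end; C2 is the alkene carbon that bears the methyl group, and H2 is the hydrogen on C2. Reading across the arrow, C1-C2 forms between the carbonyl carbon and the alkene carbon, O3-H2 forms at the carbonyl oxygen, C2-H2 breaks, and C1-O3 drops to a single bond. H2 starts on carbon and ends on oxygen. The product is `C=[C:2](C)[C:1](C)(O)[OH:3]`: C1 now carries its methyl group, two hydroxyl groups and C2, while C2 keeps its methyl group and its double bond to the methylene end. What stands at the end that was absent at the start is a carbon bearing two hydroxyl groups, joined directly to an alkene carbon. Bonds to hydrogen also sit on the two methyl groups, on the methylene end and on the hydroxyl group of the acid, and these stay in place from left to right. At the saddle point the reacting atoms form a ring of four atoms, which runs C1, C2, H2, O3 and back to C1.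

Each barrier is counted from the separated molecules; all stand at ωB97M-V/def2-TZVP on geometries from B3LYP-D3(BJ)/def2-SVP in the gas phase. Temperature 298.15 K; zero-point and thermal terms from a frequency calculation at B3LYP-D3(BJ)/def2-SVP. The first reaction's barrier in kcal/mol: electronic energy 77.0; with zero-point energy 74.5; enthalpy 74.0; free energy (harmonic, 1 atm) 86.4; free energy (low modes after Grimme, 1 M) 84.8.

The second reaction brings together hydroxymethyl hydroperoxide, `O[O:7][CH2:11]O`, and isobutene, `C[C:8](C)=[CH2:4]`. In the peroxide, C11 is a methylene carbon that bears a hydroxyl group and is bonded to O7, and O7 is bonded in turn to the hydroxyl oxygen at the end of the chain. Isobutene carries two methyl groups on C8 and a double bond from C8 to its methylene end, C4. Bonds to hydrogen sit on the methyl groups, on the two methylene carbons and on both hydroxyl groups, and none of them stands among the bonds that change. Across the arrow, C11-C4 forms, O7-C8 forms, C11-O7 breaks, and C8-C4 drops to a single bond. O7 starts on C11 and ends on C8, and it takes its hydroxyl group with it. The product is `C[C:8](C)([O:7]O)[CH2:4][CH2:11]O`, a saturated chain: C8 bears the two methyl groups, the hydroperoxide group and C4, and C4 is bonded to C11, which carries the hydroxyl group. At the saddle point the reacting atoms again form a ring of four atoms, which runs C11, C4, C8, O7 and back to C11.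

For the second reaction, in kcal/mol: 74.1 in electronic energy, 73.0 with zero-point energy, 72.8 as an enthalpy, 84.6 as a free energy (harmonic, 1 atm), 83.2 as a free energy (low modes after Grimme, 1 M). Moving the standard state from 1 atm to 1 M lowers both free-energy barriers by 1.9 kcal/mol at 298.15 K (RT ln 24.46): in each reaction two molecules become one saddle point. What is left of the last step once the standard state is set aside, about +0.2 in the first reaction and about +0.5 kcal/mol in the second, is the low modes' treatment after Grimme.

Both drawings build a new carbon-carbon bond at an alkene carbon. In each, two bonds form, one bond breaks, and a double bond drops to a single bond. The drawings part over which double bond that is. In the first reaction it is the carbonyl double bond of the acid, and the alkene survives into the product; in the second reaction it is the alkene double bond, and the product carries no double bond at all. The group that shifts differs as well: a hydrogen in the first reaction, passing from carbon to oxygen, and an oxygen with its hydroxyl group in the second reaction, passing from carbon to carbon. The rings differ in their atoms too, with two carbons, an oxygen and a hydrogen in the first reaction and three carbons and an oxygen in the second reaction. The alkenes themselves carry one methyl group in propene and two in isobutene.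

Placed side by side as drawn, in the first reaction a hydrogen is among the atoms whose bonds form or break, in the second reaction none is; both start from two molecules and end as one; the two are paired because their electronic barriers lie within 5.0 kcal/mol, their heavy atoms within three, they share no molecule and are not of one class. The first reaction's barrier is the higher in both: by 2.9 kcal/mol in electronic energy and by 1.6 kcal/mol in free energy (low modes after Grimme, 1 M), a gap narrower by 1.3 kcal/mol. Zero-point energy gives -1.4, the step to enthalpy -0.3, the step to free energy +0.6 and the last step -0.2 kcal/mol to the first reaction's barrier less the second's; a plus raises the first reaction's barrier against the second's. Of the four steps zero-point energy moves the gap most; among pairs of this kind (a hydrogen at the changing bonds in one reaction alone; both from two molecules to one) chosen as this one is, computed alike, in which one step leads at all, it is that step in 57 of every 100; what zero-point energy gives, the step to free energy takes back in part. Zero-point energy shifts the first reaction's barrier by -2.5 and the second reaction's by -1.1 kcal/mol; the lower of the two steps is the first reaction's.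

C2-H2 sits on propene, at the alkene carbon that bears the methyl group and the double bond to the methylene end. As drawn, the first reaction starts with ten bonds to hydrogen, the second with twelve. The first reaction has ten modes above 2,500 cm-1 in the two separate molecules and nine at the saddle point; the second has twelve and twelve; in both the first count equals the number of bonds to hydrogen atoms; C2-H2, the one bond to hydrogen that breaks in the first reaction, stands beside one such mode that is missing at its saddle point; the second reaction has no bond to hydrogen that breaks and keeps every such mode. The modes above 2,500 cm-1 move the first reaction's barrier by -4.7 and the second's by +0.6 kcal/mol: the first reaction's part is the lower; all other modes together move the first's by +2.2 and the second's by -1.7 kcal/mol. In this pair, as in 67 of 100 of its kind, the lower zero-point step is that of the reaction with a hydrogen among the atoms whose bonds form or break; here every pair of the kind is counted, whichever step leads, and only the two zero-point steps are compared. In the first reaction one stretch of a bond to hydrogen, a mode above 2,500 cm-1, is there in the two separate molecules and not at the saddle point: that of the bond that breaks; its zero-point energy comes off the barrier; the modes above 2,500 cm-1 put 5.3 kcal/mol between the two zero-point steps, and all other modes together close 3.9 kcal/mol of that gap again.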